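`Clc1ccc(/[CH:8]=[S+:2]/[O-:4])cc1.c1coc([C:9]#[CH:5])n1>>Clc1ccc([C@@H:8]2[S:2][O:4][CH:5]=[C:9]2c2ncco2)cc1`

`CC(C)/[CH:8]=[S+:2]/[O-:4].c1coc([C:9]#[CH:5])n1>>CC(C)[C@@H:8]1[S:2][O:4][CH:5]=[C:9]1c1ncco1`

Each of the two reactions drawn here, read from left to right, is a 1,3-dipolar cycloaddition of a sulfine (a thiocarbonyl oxide) to an alkyne.

The 4-chlorophenyl member and the isopropyl member differ at one place: the group on C8 of the sulfine. In the 4-chlorophenyl member, C8 bears a benzene ring with a chlorine para to the point of attachment; in the isopropyl member, it bears a branched three-carbon alkyl group joined through its middle carbon. In each sulfine, C8 also carries one hydrogen and is doubly bonded to S2. S2 bears a formal positive charge and is singly bonded to O4, which bears a formal negative charge. The alkyne partner is the same in both members: C5 is a terminal carbon with one hydrogen, and C9 carries an oxazole ring, attached through the ring carbon between its oxygen and its nitrogen. Two bonds form in each reaction, C8-C9 and O4-C5. C8-S2 drops to a single bond, and C9-C5 drops to a double bond. The changed group sits directly on C8, an atom that gains a bond. Each product is a neutral five-membered ring with one sulfur, one oxygen and three carbons, running C8, S2, O4, C5, C9 and back to C8. In that ring, C8 is a saturated stereocentre, and C5 keeps its hydrogen while C9 keeps the oxazole ring.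

One set of geometries, from the gas phase, serves both media; two barriers that lie 1.0 kcal/mol or less apart count as too close to call; a barrier means, for both members, the height above the separated molecules; the numbers compared are electronic energies at B3LYP-D3(BJ)/def2-SVP.

The 4-chlorophenyl member comes to a barrier of 5.4 kcal/mol in the gas phase, the isopropyl member to one of 6.7 kcal/mol; between the two lies a gap of 1.3 kcal/mol, the 4-chlorophenyl member being the lower.

The 4-chlorophenyl member's barrier stands at 7.4 kcal/mol and the isopropyl member's at 9.3 kcal/mol in a conductor-like polarizable continuum model of toluene; between the two lies a gap of 1.9 kcal/mol, the 4-chlorophenyl member being the lower.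

From the gas phase to the conductor-like model of toluene the 4-chlorophenyl member's barrier moves by +2.0 kcal/mol and the isopropyl member's by +2.6 kcal/mol; with its sign, as the isopropyl member's barrier less the 4-chlorophenyl member's, the gap reads +1.3 kcal/mol and then +1.9 kcal/mol: a move of 0.6 kcal/mol.

Taking the counted pairs of the class together, 562 pairs of 457 reactions, the median size of a barrier's move is 1.6 kcal/mol, that of a gap's move 0.2 kcal/mol; 0.5 kcal/mol or less is the move of eight gaps in ten; where the gap is called in the gas phase, in 276 pairs, the order holds in the conductor-like model of toluene in 243, turns in none and is too close to call in 33; this pair is among those counted.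

For a further pair of this class, the gap in the gas phase stands for the gap in the conductor-like model of toluene, give or take 0.5 kcal/mol in eight cases of ten; the barriers themselves move at least twice as far: 1.6 kcal/mol in the median against 0.2 kcal/mol; what is counted is what the change of medium does to a pair's gap, not the error of the continuum model.

The gap of this pair moves by 0.6 kcal/mol, which lies beyond the 0.5 kcal/mol that covers eight cases of ten; the 4-chlorophenyl member has the lower barrier in the gas phase and in the conductor-like model of toluene alike: the order holds.

How often such an estimate holds was counted on some computed cases of the class; for further cases it may hold less often.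

The def2-SVP basis is too small for the bonds of oxidised sulfur. The gas-phase barriers are better taken from ωB97M-V/def2-TZVP, which on the same geometries gives 16.3 kcal/mol for the 4-chlorophenyl member and 18.2 kcal/mol for the isopropyl member.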